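`C[C:7]1=[CH:3][CH:4]=[C:10](C#N)[CH2:8][S:9](=O)(=O)[CH2:6]1`

C8-S9 and C6-S9 are the two bonds that have to break in `C[C:7]1=[CH:3][CH:4]=[C:10](C#N)[CH2:8][S:9](=O)(=O)[CH2:6]1>>C[C:7](/[CH:3]=[CH:4]\[C:10](C#N)=[CH2:8])=[CH2:6].O=[S:9]=O`. As drawn, from left to right, this step is a cheletropic loss of sulfur dioxide from a 2,7-dihydrothiepine 1,1-dioxide to a hexa-1,3,5-triene whose middle double bond is cis along the chain. Let us read the drawing atom by atom. The ring as drawn has seven atoms. S9 carries two oxygens and is joined to both methylene carbons, C8 and C6. From C8 the ring runs through C10, C4, C3 and C7 to C6. The cyano group stands on C10, right beside C8, and the methyl group stands on C7, right beside C6. The two carbons that lose sulfur have different neighbours.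

The carbon skeleton has to reorganise as well: C8-C10, C4-C3 and C7-C6 each rise to a double bond, while C10-C4 and C3-C7 each drop to a single bond. Sulfur leaves with its two oxygens as `O=S=O`, and the open chain `C=C(C)/C=C\C(=C)C#N` remains.

Two questions go on the board. Do the two carbon-sulfur bonds let go in step, or does one run ahead? And with a cyano group near one end and a methyl group near the other, which end is it?

We begin with C8-S9 measuring 1.85 Å at the reactant end of the path and C6-S9 measuring 1.84 Å. Now we move to the saddle point, where the optimised structure has 2.53 Å for C8-S9 and 2.16 Å for C6-S9 at the transition state. For the next question, the charges are IAO charges and the bond orders are of Wiberg's kind, in the IAO basis, at B3LYP-D3(BJ)/def2-SVP. How far has each bond come? C8-S9 has made 73% of its change in bond order at the transition state, and C6-S9 has made 49% of its change in bond order. The saddle point carries a C8-S9 bond order of 0.20 and a C6-S9 bond order of 0.40. Along the path C6-S9 lags behind C8-S9. How are the two breakings coupled along the way? Along the path the bonds change in one stage, with a synchronicity of 0.80 at the transition state.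

Does sulfur take electrons back as its two carbons let go? The calculation places 1.92 e on S9 at the reactant end of the path and 1.48 e on S9 at the transition state.

And where on the way from ring to triene does this point lie? The saddle point is late.

How high is it? Unless something else is named, barriers are counted from the minimum at the reactant end of the path and given in electronic energy, in the gas phase, at ωB97M-V/def2-TZVP//B3LYP-D3(BJ)/def2-SVP. On the geometries optimised at B3LYP-D3(BJ)/def2-SVP, the saddle point's and those of the minima on both sides, the barrier in electronic energy above the minimum at the reactant end of the path in the gas phase comes to 21.0 kcal/mol at B3LYP-D3(BJ)/def2-SVP, 26.3 kcal/mol at B3LYP-D3(BJ)/def2-TZVP, 32.3 kcal/mol at M06-2X/6-31G(d), 29.1 kcal/mol at PBE0-D3(BJ)/def2-SVP and 37.2 kcal/mol at ωB97M-V/def2-TZVP.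

Where does the step end? For the ring going over to the triene and sulfur dioxide, the calculation has a 21.0 kcal/mol reaction energy in electronic energy between the minima at the two ends of the path at ωB97M-V/def2-TZVP//B3LYP-D3(BJ)/def2-SVP in the gas phase.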